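What could the forecaster see? It saw the structures, the bonds that change, the level and the medium; of the calculation it saw no number, neither an energy nor a length. The step as drawn is `Cl[C:2]1=[CH:5]C[CH:6]=[CH:7]1.C/[N:9]=[CH:8]/C1OCCO1>>C[N:9]1[C@@H:6]2C[C@@H:5]([C:2](Cl)=[CH:7]2)[C@H:8]1C1OCCO1`. As drawn, from left to right, this step is a hetero-Diels-Alder reaction of a diene with a heterodienophile. Partner A is `Cl[C:2]1=[CH:5]C[CH:6]=[CH:7]1`, which bears C2, C5, C6 and C7, and partner B is `C/[N:9]=[CH:8]/C1OCCO1`, which bears C8 and N9. Reading the drawing, C5-C8 and C6-N9 are the two new bonds. The chlorine stands on C2, and the ring methylene of partner A stands between C5 and C6 on both sides of the arrow. C5-C2 drops to a single bond, C7-C6 drops to a single bond, C2-C7 rises to a double bond, and C8-N9 drops to a single bond.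

The forecaster judged that partner B would accept electrons only weakly, with a lone methyl group on N9 and a dioxolane group on C8. It reasoned that the chlorine on C2 would do little to what partner A offers. The forecaster expected a barrier in the usual range for a neutral imine of this kind. It reasoned that C8 would be the electrophilic end and that the lone pair on N9 would repel the approaching C6 until late. The forecaster concluded that C5-C8 should be clearly shorter than C6-N9 at the saddle point. It judged that both distances would lie between contact and the final single bonds, so the transition state should be central.

What has to be known first is the height of the climb, and a height needs its footing named: here the level is ωB97M-V/def2-TZVP//B3LYP-D3(BJ)/def2-SVP in the gas phase, energies are told in electronic energy and a barrier is measured from the separated molecules, save where something else is named. What does reaching the saddle point cost each partner, and what comes back between them? The 22.4 kcal/mol of electronic energy to distort partner A, the 16.6 kcal/mol of electronic energy to distort partner B and the electronic interaction energy of -21.9 kcal/mol between them add up to the barrier of 17.1 kcal/mol in electronic energy above the separated molecules at B3LYP-D3(BJ)/def2-SVP in the gas phase. Of the two costs, the electronic distortion energy of partner B at B3LYP-D3(BJ)/def2-SVP in the gas phase, 16.6 kcal/mol, is smaller than that of partner A, 22.4 kcal/mol. Does a surrounding medium shift this picture? Going from the gas phase to the SMD (solvation model based on density) continuum model of acetonitrile at B3LYP-D3(BJ)/def2-SVP, in electronic energy, raises the barrier, counted from the separated molecules, by 2.5 kcal/mol. A second medium comes next: going from the gas phase to the SMD (solvation model based on density) continuum model of toluene at B3LYP-D3(BJ)/def2-SVP, in electronic energy, raises the barrier, counted from the separated molecules, by 2.0 kcal/mol. How much does the height depend on the method? On the geometries optimised at B3LYP-D3(BJ)/def2-SVP, the saddle point's and those of the minima on both sides, the barrier in electronic energy above the separated molecules in the gas phase comes to 17.1 kcal/mol at B3LYP-D3(BJ)/def2-SVP, 23.8 kcal/mol at M06-2X/def2-TZVP, 14.6 kcal/mol at PBE0-D3(BJ)/def2-SVP, 20.6 kcal/mol at ωB97X-D/def2-SVP and 23.8 kcal/mol at ωB97M-V/def2-TZVP. The blind forecast of 23.5 kcal/mol for the barrier in electronic energy above the separated molecules at ωB97M-V/def2-TZVP//B3LYP-D3(BJ)/def2-SVP in the gas phase came out 0.3 kcal/mol too low, which counts as a hit.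

And the far side of the barrier? For the two ends of the step the calculation has a reaction energy of -19.5 kcal/mol between the separate, relaxed molecules of the two sides, in electronic energy at ωB97M-V/def2-TZVP//B3LYP-D3(BJ)/def2-SVP in the gas phase. The frontier orbitals come next: the gap from the HOMO of partner A to the LUMO of partner B at B3LYP-D3(BJ)/def2-SVP, 5.7 eV, and the gap from the HOMO of partner B to the LUMO of partner A at B3LYP-D3(BJ)/def2-SVP, 5.9 eV, are about the same.

Now the lengths, the plainest thing to check. The optimised saddle point has C5-C8 at 2.06 Å at the transition state. The forecast of 2.15 Å for C5-C8 came out 0.09 Å too long, which counts as a hit. Beside it the optimised structure has C6-N9 at 2.18 Å. The forecast of 2.40 Å for C6-N9 came out 0.22 Å too long. For scale, the path ends with C5-C8 at 1.56 Å at the product end of the path and C6-N9 at 1.50 Å.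

How much bonding do those lengths carry? For this question, the charges are IAO charges and the bond orders are of Wiberg's kind, in the IAO basis, at B3LYP-D3(BJ)/def2-SVP. The saddle point has a bond order of 0.47 for C5-C8 at the transition state and a bond order of 0.35 for C6-N9. Inside partner A the calculation has a bond order of 1.41 for C2-C7, a bond order of 1.32 for C5-C2 and a bond order of 1.44 for C7-C6. Partner B contributes a bond order of 1.42 for C8-N9.

Where does the charge go? Partner A has given up 0.15 e of charge at the transition state, and partner B has taken up 0.15 e of charge at the transition state. The path runs from -0.26 e on N9 at the reactant end of the path to -0.33 e on N9 at the transition state.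

One thing remains to ask: what is the look of the transition state? Along the path the bonds change in one stage. C5-C8 stands at 49% of its change in bond order at the transition state, and C6-N9 stands at 37% of its change in bond order. On average the two forming bonds stand at 43% of their change in bond order, with a synchronicity of 0.87 at the transition state. The blind forecast that the transition state would be central holds: the saddle point is central.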